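How does the bicycle `COc1cccc(C2=C(C#N)[C@@H]3C=C[C@H]2O3)c1` come apart, and which of its bridges leaves?

Let us start with the drawing, with the labels on: `COc1cccc([C:2]2=[C:5](C#N)[C@H:3]3O[C@@H:4]2[CH:8]=[CH:6]3)c1`. The skeleton is a six-membered ring of carbons spanned by an oxygen bridge. C3 and C4 are the bridgeheads. Each carries one hydrogen and is bonded to the oxygen. Two carbon bridges also run between them. One is made of C2 and C5, joined by a double bond: C2 carries the methoxyphenyl group, and C5 carries the cyano group. The other is made of C6 and C8, also joined by a double bond, with only a hydrogen on each carbon. Now read the connections. C3 is bonded to C5 and C6, while C4 is bonded to C2 and C8.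

That gives a fork, with two bonds to break on either branch. On the path that sheds the bridge with the two groups, `COc1cccc([C:2]2=[C:5](C#N)[C@H:3]3O[C@@H:4]2[CH:8]=[CH:6]3)c1>>COc1cccc([C:2]#[C:5]C#N)c1.o1[cH:3][cH:6][cH:8][cH:4]1`, C3-C5 and C4-C2 break. C2-C5 rises to a triple bond, and the alkyne `COc1cccc(C#CC#N)c1` leaves. The atoms left behind make `[cH:8]1[cH:6][cH:3]o[cH:4]1`: C3-C6 and C8-C4 gain double-bond character, and C6-C8 drops to a single bond. On the path that sheds the bare bridge, `COc1cccc([C:2]2=[C:5](C#N)[C@H:3]3O[C@@H:4]2[CH:8]=[CH:6]3)c1>>COc1cccc(-[c:2]2[c:5](C#N)[cH:3]o[cH:4]2)c1.[CH:6]#[CH:8]`, C3-C6 and C4-C8 break. C8-C6 rises to a triple bond, and `C#C` leaves. The ring `COc1cccc(-[c:2]2[cH:4]o[cH:3][c:5]2C#N)c1` remains and keeps both groups: C3-C5 and C2-C4 gain double-bond character, and C5-C2 drops to a single bond. The oxygen stays on C3 and C4 on both branches. The path with the two groups leaving goes by the name loss of more substituted bridge, and the other goes by the name loss of less substituted bridge.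

What might one foresee from these structures? The forecaster reasoned that both paths would be pushed along by the furan ring that forms. It reasoned that this factor would roughly cancel between them. The forecaster argued that the cyano and methoxyphenyl groups would delocalize the developing pi character on C5 and C2. It thought that the bare carbons C6 and C8 would offer no such help. The forecaster expected that the loss of more substituted bridge path would have the lower barrier, and it guessed a figure for the gap.

What follows is electronic energy at ωB97M-V/def2-TZVP on geometries from B3LYP-D3(BJ)/def2-SVP in the gas phase wherever nothing else is named, with each barrier counted from the reactant at its lowest located minimum. On the order of the two paths: the blind forecast that the loss of more substituted bridge path would have the lower barrier holds: the barrier in electronic energy above the reactant at its lowest located minimum at ωB97M-V/def2-TZVP//B3LYP-D3(BJ)/def2-SVP in the gas phase on the loss of less substituted bridge path, 43.6 kcal/mol, is higher than that on the loss of more substituted bridge path, 40.9 kcal/mol. The blind forecast of 6.0 kcal/mol for the gap by which the loss of more substituted bridge path would lie below the other, both barriers taken in electronic energy above the reactant at its lowest located minimum at ωB97M-V/def2-TZVP//B3LYP-D3(BJ)/def2-SVP in the gas phase, came out 3.3 kcal/mol too large.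

Now let us walk each path to its saddle point, where the bond orders are of Wiberg's kind, in the IAO basis, at B3LYP-D3(BJ)/def2-SVP. Take the path that sheds the two groups: C3-C5 at the transition state of the loss of more substituted bridge path, 2.27 Å, is longer than C4-C2, 2.05 Å. Then the other path: C3-C6 at the transition state of the loss of less substituted bridge path, 2.15 Å, and C4-C8, 2.18 Å, are about the same, and at the transition state of the loss of less substituted bridge path, C4-C8 and C3-C6 are about equally far along.

So what is the verdict on the two barriers? The barrier in electronic energy above the reactant at its lowest located minimum at ωB97M-V/def2-TZVP//B3LYP-D3(BJ)/def2-SVP in the gas phase of the loss of less substituted bridge path lies 2.7 kcal/mol above that of the loss of more substituted bridge path, and the loss of more substituted bridge path is favoured over the loss of less substituted bridge path, of the paths computed.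

Next, set the two saddle points side by side. How far have the breaking bonds come? The mean share of their change in bond order that the two breaking bonds have made at the transition state of the loss of more substituted bridge path, 60%, and that at the transition state of the loss of less substituted bridge path, 61%, are about the same. How evenly do they travel? The synchronicity at the transition state of the loss of less substituted bridge path, 0.99, is larger than that at the transition state of the loss of more substituted bridge path, 0.89. And where on each path does the saddle point stand? The transition state is late in both paths.

What of the separated products on each branch? The reaction energy in electronic energy between the separate, relaxed molecules of the two sides at ωB97M-V/def2-TZVP//B3LYP-D3(BJ)/def2-SVP in the gas phase on the loss of more substituted bridge path, 18.6 kcal/mol, is lower than that on the loss of less substituted bridge path, 19.8 kcal/mol. One further pair of barriers stands beside these: the barrier in electronic energy above the reactant at its lowest located minimum at B3LYP-D3(BJ)/def2-SVP in the gas phase on the loss of less substituted bridge path, 39.9 kcal/mol, is higher than that on the loss of more substituted bridge path, 34.2 kcal/mol.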